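`C/[C:7](c1ccc([N+](=O)[O-])cc1)=[S+:1]\[O-:3].FC(F)(F)[C:9]#[CH:5]>>C[C@@:7]1(c2ccc([N+](=O)[O-])cc2)[S:1][O:3][C:9](C(F)(F)F)=[CH:5]1`

`CC(C)(C)/[C:7](C)=[S+:1]/[O-:3].FC(F)(F)[C:9]#[CH:5]>>CC(C)(C)[C@@:7]1(C)[S:1][O:3][C:9](C(F)(F)F)=[CH:5]1`

Each of the two reactions drawn here, read from left to right, is a 1,3-dipolar cycloaddition of a sulfine (a thiocarbonyl oxide) to an alkyne.

What stays the same in the 4-nitrophenyl member and the tert-butyl member is the alkyne: a terminal triple bond between C5 and C9, with a hydrogen on C5 and a trifluoromethyl group on C9. The sulfine core is shared too. C7 is double-bonded to S1, and S1 carries O3, drawn with a positive charge on sulfur and a negative charge on oxygen. C7 also carries a methyl group in each member. Two bonds form: C7-C5 and O3-C9. No bond breaks outright in the drawing. C7-S1 drops to a single bond, and C5-C9 drops to a double bond. The drawn charges are gone in the products.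

The one group that is changed sits on C7, an atom that gains a bond. In the 4-nitrophenyl member it is a benzene ring joined to C7 through one ring carbon, with a nitro group on the ring carbon opposite. In the tert-butyl member it is a carbon joined to C7 and carrying three methyl groups. Each product is a five-membered ring of C7, S1, O3, C9 and C5, with sulfur and oxygen bonded to each other and a double bond between C5 and C9. C9 keeps its trifluoromethyl group and C5 its hydrogen. C7 is now a saturated carbon with four different neighbours: S1, C5, the methyl group and the changed group.

The level B3LYP-D3(BJ)/def2-SVP and the gas phase hold for every barrier here; gaps of 1.0 kcal/mol or less are left uncalled; no structure is optimised anew for the other kind of energy: geometries and harmonic frequencies are those of B3LYP-D3(BJ)/def2-SVP; the two barriers have one kind of zero: the separated molecules; for the free energies every molecule counts as an ideal gas at 1 atm and 298.15 K; at the saddle point the two molecules move as one: of two molecules' translation and rotation only one molecule's is left, and the free energy counts that loss where the electronic energy does not. In electronic energy, the 4-nitrophenyl member has a barrier of 11.3 kcal/mol and the tert-butyl member one of 12.3 kcal/mol, a gap of 1.0 kcal/mol: too close to call. In free energy one finds a barrier of 24.7 kcal/mol for the 4-nitrophenyl member and of 25.9 kcal/mol for the tert-butyl member, a gap of 1.2 kcal/mol with the 4-nitrophenyl member as the lower. Between electronic energy and free energy the two barriers move by +13.4 kcal/mol (the 4-nitrophenyl member) and +13.6 kcal/mol (the tert-butyl member); taken as the tert-butyl member's barrier less the 4-nitrophenyl member's, the gap is +1.0 kcal/mol in electronic energy and +1.2 kcal/mol in free energy, a move of 0.2 kcal/mol. Over 562 counted pairs, made of 457 reactions of this class, a gap moves by 0.4 kcal/mol in the median where a barrier moves by 13.5 kcal/mol (sizes alone), and by 0.7 kcal/mol or less in eight pairs of ten; among the 276 pairs with a called gap in electronic energy the order is the same in free energy for 221, the other way round for none and too close to call for 55; this pair is one of those counted. For a further pair of this class, the gap in free energy is usually found within 0.7 kcal/mol of the gap in electronic energy; against a gap's 0.4 kcal/mol, a barrier's own median move is 13.5 kcal/mol: twice as much or more; what is counted is how the change of the kind of energy carries through a pair, not the error of the harmonic treatment. This pair's gap moves by 0.2 kcal/mol, within the 0.7 kcal/mol that eight of ten keep; in electronic energy the two are too close to call; in free energy the 4-nitrophenyl member has the lower barrier.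

How often such an estimate holds was counted on some computed cases of the class; for further cases it may hold less often.

The def2-SVP basis is too small for the bonds of oxidised sulfur. The electronic barriers are better taken from ωB97M-V/def2-TZVP, which on the same geometries gives 20.0 kcal/mol for the 4-nitrophenyl member and 21.9 kcal/mol for the tert-butyl member.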